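`N#CC[N:7]=[N+:8]=[N-:2].CC(C)C[CH:3]=[CH2:1]`

Student: For this one step, how far does the barrier differ from level to level?

Tutor: Begin with the ring of atoms in which the bonds change: at the saddle point the five reacting atoms N7, N8, N2, C1 and C3 form it.

The step drawn here, read from left to right, is a 1,3-dipolar cycloaddition of an azide to an alkene.

Look at the partners as drawn. In the azide `N#CC[N:7]=[N+:8]=[N-:2]`, N7 carries the methylene group with the cyano group on it, and N2 is the terminal nitrogen. In the alkene `[CH2:1]=[CH:3]CC(C)C`, C3 carries the branched alkyl chain and C1 is the methylene end. The new bond N7-C3 forms and the new bond N2-C1 forms in the same step. C3-C1 drops to a single bond, and N7-N8 drops to a single bond. The product `CC(C)C[C@@H:3]1[CH2:1][N:2]=[N:8][N:7]1CC#N` has a five-membered ring holding three nitrogens and two carbons, with the cyanomethyl arm on N7 and the branched chain on C3.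

The saddle point and the minima on both sides were optimised at B3LYP-D3(BJ)/def2-SVP in gas phase, and every other level is a single point on those geometries. Three questions are open. How high is the barrier at each level? What reaction energy does each level give? How far does each barrier stand from the one at the geometry's own level?

What follows is electronic energy at B3LYP-D3(BJ)/def2-SVP in the gas phase wherever nothing else is named, with each barrier counted from the separated molecules. Start at home, where the calculation has a barrier in electronic energy above the separated molecules at B3LYP-D3(BJ)/def2-SVP in the gas phase that comes to 11.5 kcal/mol. The two close relatives of that level come next. One of them has a barrier in electronic energy above the separated molecules at B3LYP/def2-SVP//B3LYP-D3(BJ)/def2-SVP in the gas phase that comes to 18.9 kcal/mol. The other gives a barrier in electronic energy above the separated molecules at B3LYP-D3(BJ)/def2-TZVP//B3LYP-D3(BJ)/def2-SVP in the gas phase that comes to 15.3 kcal/mol. A different functional on the home basis set yields a barrier in electronic energy above the separated molecules at PBE0-D3(BJ)/def2-SVP//B3LYP-D3(BJ)/def2-SVP in the gas phase that comes to 11.6 kcal/mol. Two levels remain, and they share another basis set. The first of this pair has a barrier in electronic energy above the separated molecules at M06-2X/6-311+G(d,p)//B3LYP-D3(BJ)/def2-SVP in the gas phase that comes to 16.9 kcal/mol. The second has a barrier in electronic energy above the separated molecules at ωB97X-D/6-311+G(d,p)//B3LYP-D3(BJ)/def2-SVP in the gas phase that comes to 16.5 kcal/mol.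

Now compare the two sides of the step, in the same order of levels. Home comes to a reaction energy of -31.9 kcal/mol in electronic energy between the separate, relaxed molecules of the two sides at B3LYP-D3(BJ)/def2-SVP in the gas phase. The relatives have a reaction energy of -24.9 kcal/mol in electronic energy between the separate, relaxed molecules of the two sides at B3LYP/def2-SVP//B3LYP-D3(BJ)/def2-SVP in the gas phase, and then a reaction energy of -25.6 kcal/mol in electronic energy between the separate, relaxed molecules of the two sides at B3LYP-D3(BJ)/def2-TZVP//B3LYP-D3(BJ)/def2-SVP in the gas phase. Next stands a reaction energy of -39.6 kcal/mol in electronic energy between the separate, relaxed molecules of the two sides at PBE0-D3(BJ)/def2-SVP//B3LYP-D3(BJ)/def2-SVP in the gas phase. The last pair gives a reaction energy of -35.8 kcal/mol in electronic energy between the separate, relaxed molecules of the two sides at M06-2X/6-311+G(d,p)//B3LYP-D3(BJ)/def2-SVP in the gas phase, and then a reaction energy of -36.2 kcal/mol in electronic energy between the separate, relaxed molecules of the two sides at ωB97X-D/6-311+G(d,p)//B3LYP-D3(BJ)/def2-SVP in the gas phase.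

That leaves the third question, so go back to the barriers and take each level against home. For the first relative, in electronic energy in the gas phase, the change from B3LYP-D3(BJ)/def2-SVP to B3LYP/def2-SVP//B3LYP-D3(BJ)/def2-SVP raises the barrier, counted from the separated molecules, by 7.4 kcal/mol. For the second relative, in electronic energy in the gas phase, the change from B3LYP-D3(BJ)/def2-SVP to B3LYP-D3(BJ)/def2-TZVP//B3LYP-D3(BJ)/def2-SVP raises the barrier, counted from the separated molecules, by 3.8 kcal/mol. With the different functional on the home basis set, in electronic energy in the gas phase, the change from B3LYP-D3(BJ)/def2-SVP to PBE0-D3(BJ)/def2-SVP//B3LYP-D3(BJ)/def2-SVP moves the barrier, counted from the separated molecules, by 0.1 kcal/mol, which counts as about the same. Within the last pair, in electronic energy in the gas phase, the change from B3LYP-D3(BJ)/def2-SVP to M06-2X/6-311+G(d,p)//B3LYP-D3(BJ)/def2-SVP raises the barrier, counted from the separated molecules, by 5.4 kcal/mol. For its second member, in electronic energy in the gas phase, the change from B3LYP-D3(BJ)/def2-SVP to ωB97X-D/6-311+G(d,p)//B3LYP-D3(BJ)/def2-SVP raises the barrier, counted from the separated molecules, by 5.0 kcal/mol.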